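What does the step `C1CC1[N+:7](=[CH2:6])[O-:3].C[C:1]([N+](=O)[O-])=[CH2:2]>>C[C@@:1]1([N+](=O)[O-])[CH2:6][N:7](C2CC2)[O:3][CH2:2]1` make and break, and how is its reaction energy corrected?

The ring of atoms in which the bonds change runs C6, N7, O3, C2, C1 and back to C6. The step drawn here, read from left to right, is a 1,3-dipolar cycloaddition of a nitrone to an alkene.

The reactant side holds two molecules. The nitrone `[CH2:6]=[N+:7]([O-:3])C1CC1` has a double bond from N7 to the methylene carbon C6; N7 bears a formal positive charge and a cyclopropyl group, and O3 bears a formal negative charge. The alkene `[CH2:2]=[C:1](C)[N+](=O)[O-]` has a double bond between C1 and the methylene carbon C2, and C1 carries a methyl group and a nitro group. The product side holds one molecule, `C[C@]1([N+](=O)[O-])CON(C2CC2)C1`, a five-membered ring of three carbons, one nitrogen and one oxygen.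

Two bonds form. C6-C1 joins the methylene end of the nitrone to the substituted carbon of the alkene, and O3-C2 joins the oxygen of the nitrone to the methylene end of the alkene. C6-N7 drops to a single bond, and C1-C2 drops to a single bond. N7 and O3 carry no formal charge in the product. C6 and C2 carry no substituent. C1, with its methyl and nitro groups, is drawn as a stereocentre of one configuration.

The class is one in which two molecules become one; the level is B3LYP-D3(BJ)/def2-SVP in the gas phase, for geometries and harmonic frequencies too; for both reaction energies the reactant side's energy is taken off the product side's: a difference between the separate, relaxed molecules of the two sides; 298.15 K, every species an ideal gas at 1 atm. This step's reaction energy: -29.8 kcal/mol in electronic energy, -13.3 kcal/mol in free energy; the correction is +16.5 kcal/mol. By itself the entropy term is +13.3 kcal/mol: of two molecules' translation and rotation only one molecule's is left in the product; beside the entropy term stands +3.2 kcal/mol of zero-point energy and thermal enthalpy. Across all classes, over 22,021 computed steps in which two molecules become one (none larger than 28 non-hydrogen atoms), the middle one of the corrections is +18.1 kcal/mol; four in five stay between +16.1 kcal/mol and +19.7 kcal/mol; without a class to go by, the estimate is the electronic reaction energy plus 18.1 kcal/mol, give or take 2.0 kcal/mol. That margin comes from the classes counted, most of them cycloadditions, and does not hold for every class: many steps that join two molecules add only about 15 kcal/mol. Among 493 counted steps of this class the median correction is +17.5 kcal/mol; +16.6 kcal/mol to +18.5 kcal/mol holds four in five; this step's own correction lies under that range. On a further step of the class the estimate of the reaction energy in free energy is its electronic reaction energy plus 17.5 kcal/mol, give or take 1.0 kcal/mol, that range's farthest reach from its median; it is the correction's spread that the margin measures: how accurate the reaction energy is at this level is another matter. For this step the coarser estimate is -11.7 kcal/mol, the computed value -13.3 kcal/mol: 1.6 kcal/mol away, inside the coarser rule's margin of 2.0 kcal/mol. By the class's rule the estimate is -29.8 kcal/mol plus 17.5 kcal/mol, or -12.3 kcal/mol: a gap of 1.0 kcal/mol to the computed -13.3 kcal/mol, inside that rule's margin of 1.0 kcal/mol; here the class's rule comes nearer; a step beyond the end of the class's range that lies nearer the median can still lie inside the class's margin, which is that range's longer side.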